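`C[Se@@:1](=[O:9])[CH2:3]/[CH:4]=[CH:8]/c1cccc(Cl)c1`

In the reactant, the selenium atom Se1 bears a methyl group, the doubly bonded oxygen O9 and the methylene carbon C3. C3 is joined to C4, and C4 shares a double bond, drawn trans, with C8. C4 and C8 each carry one hydrogen, and C8 also bears a phenyl ring with a chlorine meta to the point of attachment. The reaction as drawn is `C[Se@@:1](=[O:9])[CH2:3]/[CH:4]=[CH:8]/c1cccc(Cl)c1>>C[Se:1][O:9][C@H:8](c1cccc(Cl)c1)[CH:4]=[CH2:3]`. As drawn, from left to right, this step is a [2,3]-sigmatropic rearrangement of an allylic sulfoxide or selenoxide (the Mislow-Evans type).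

The chain C3, C4, C8 thus links selenium to the aryl ring, and the reactant has a defined configuration marked at Se1. The methyl group and the aryl ring stay attached to their atoms from left to right. The new bond is C8-O9: C8-O9 forms between the oxygen and the aryl-bearing end of the chain. C3-Se1 breaks, which detaches selenium from the methylene end. C4-C3 rises to a double bond, while C8-C4 drops to a single bond, and Se1-O9 drops to a single bond as well. In the product, O9 bridges Se1 and C8. Se1 now bears two groups, the methyl group and O9. C8 carries hydrogen, oxygen, the aryl ring and C4, with its configuration marked in the drawing, and C3 is now a terminal methylene end of a vinyl group. At the saddle point of this step, the reacting atoms Se1, O9, C8, C4 and C3 form a ring of five atoms.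

Both barriers are electronic energies in the gas phase, counted from the reactant at its lowest located minimum, on geometries from B3LYP-D3(BJ)/def2-SVP. The barrier of this step: 9.5 kcal/mol at B3LYP-D3(BJ)/def2-SVP; 11.9 kcal/mol at B3LYP-D3(BJ)/def2-TZVP; the move, +2.4 kcal/mol. Its class, 99 steps computed alike, has a median of +5.9 kcal/mol for that change, with eight of ten from +2.4 kcal/mol to +7.2 kcal/mol: this step lies at the lower edge of that span. The barrier at B3LYP-D3(BJ)/def2-SVP with the class's median added came within 3.5 kcal/mol of the barrier at B3LYP-D3(BJ)/def2-TZVP in eight of ten or more of these steps: allow for as much on a next step of the class. On this step itself 9.5 kcal/mol with the median added gives 15.4 kcal/mol, 3.5 kcal/mol from the 11.9 kcal/mol at B3LYP-D3(BJ)/def2-TZVP: within that allowance; taken as it is, the barrier at B3LYP-D3(BJ)/def2-SVP misses that at B3LYP-D3(BJ)/def2-TZVP by 2.4 kcal/mol; this step is one of the 99 steps counted.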